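`COc1ccc([C:9]([C@H](C)Sc2ccccc2)=[O:1])cc1OC.[FeH2:8]<-1<-2(<-[NH:4](CC[P:2]2(C)C)CC[P:5]1(C)C)<-[C-]#[O+]`

I start with the organic partner, a ketone. C9 carries O1, a ring with two methoxy groups, and a carbon holding a methyl group and a phenylthio group. The ketone has no drawn bond to iron. I write the step out:

`COc1ccc([C:9]([C@H](C)Sc2ccccc2)=[O:1])cc1OC.[FeH2:8]<-1<-2(<-[NH:4](CC[P:2]2(C)C)CC[P:5]1(C)C)<-[C-]#[O+]>>COc1ccc([C@H:9]([C@H](C)Sc2ccccc2)[O-:1])cc1OC.[FeH+:8]<-1<-2(<-[P:2](C)(CC[NH:4]2CC[P:5]1(C)C)C)<-[C-]#[O+]`

A neural network potential named OrbMol v2 produced the energies and structures. At the start the two drawn molecules form a single complex. I read the metal next. The ligands on Fe8 at the start include carbon monoxide and an amine pincer with two dimethylphosphino arms. H8a and H8b sit on Fe8 as hydrides. N4 carries H4. As the drawing has it, C9-H8a forms while Fe8-H8a breaks. The change drawn is a hydride transfer from iron to a carbonyl carbon, which gives an ion pair. The complex was taken as a singlet throughout.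

The forecaster had the structures, the type of step, the method and a remark on the start, but no number. The forecaster took the metal for low-spin iron with its hydrides most likely opposite each other, and judged that the strong donor facing H8a weakened Fe8-H8a and made H8a strongly hydridic. It reasoned that the electron-rich phosphino arms added to this push, and that the carbon monoxide only partly offset it. The forecaster judged the ketone a modest acceptor, with methoxy groups donating into the ring and the branched carbon adding some bulk. The key help was expected from N4-H4, which could form a hydrogen bond to O1 as charge built there, easing the saddle point and holding the alkoxide against the cation. Separating charge in the gas phase looked costly, yet electrostatics and that hydrogen bond promised a tight pair, and the forecaster settled on a step from thermoneutral to mildly uphill. From a slightly uphill step it expected a saddle point central to somewhat late, with Fe8-H8a stretched and C9-H8a well advanced.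

Now the calculation. OrbMol v2 was fitted to ωB97M-V/def2-TZVPD, and a small network trained at that level on like steps corrected the electronic energies. Zero-point energy is left out of the electronic energies, and a hydrogen moves in this step. Numbers mean gas-phase electronic energy, measured from the first minimum. The path crosses a saddle point 8.3 kcal/mol above the start. The start is one located arrangement of the partners, in one conformer, which need not be the lowest. For the barrier the guess came to 11.0 kcal/mol, 2.7 kcal/mol too high. Counted from the start, the final form is 1.7 kcal/mol higher. On the end minus the start the forecaster named 4.0 kcal/mol, which is 2.3 kcal/mol too high.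

Where does H8a sit in flight? C9-H8a is 1.65 Å at the top of the barrier. The guess for C9-H8a at the saddle, 1.60 Å, was 0.05 Å too short. Fe8-H8a stands at 1.66 Å at the top of the barrier. On Fe8-H8a at the saddle point the forecaster said 1.68 Å, which is 0.02 Å too long. What about N4-H4 and O1? At the top of the barrier O1···H4 is 1.95 Å. N4-H4 is 1.03 Å at the top of the barrier. O1-C9 reads 1.25 Å at the top of the barrier. I check the frame on iron. At the top of the barrier Fe8-N4 comes to 2.07 Å. At the top of the barrier Fe8-P2 is 2.18 Å. Fe8-P5 is 2.20 Å at the top of the barrier. Fe8-H8b stands at 1.54 Å at the top of the barrier.

What holds the final form together? At the end H4 is still on N4 and holds O1, and the two ions lie together as a pair. At the end H8a still bridges to Fe8, though the drawing shows no bond. One last note for myself. No bond lengths are given for the start and the end, as too few were checked.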